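A methyl group sits on each end of the carbon-nitrogen double bond in the imine `C/[CH:4]=[N:3]\C`: one on N3 and one on C4, and C4 also carries a hydrogen. In the primary amine `C=[CH:8][CH2:6][NH2:9]`, the methylene carbon C6 stands between the amino nitrogen N9 and C8, the inner carbon of a vinyl group. The step as drawn is `C/[N:3]=[CH:4]\C.C=[CH:8][CH2:6][NH2:9]>>[NH:9]=[CH2:6].C=[CH:8][CH:4](C)[NH:3]C`. In this step, as in every member of its class, a carbon-carbon bond forms, a hydrogen-nitrogen bond forms, a carbon-carbon bond breaks, a hydrogen-nitrogen bond breaks, a carbon-nitrogen single bond becomes a double bond and a carbon-nitrogen double bond becomes a single bond; the members are steps that start from two molecules, all from a public data set and recomputed here. Membership goes by the changing bonds and by which of them share an atom, not by what else the molecules bear; the largest member has 10 non-hydrogen atoms.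

All four species are drawn as neutral molecules. C8 is bonded to C6 in the amine and to C4 in the product: C6-C8 breaks and C8-C4 forms. H9 is one of the two hydrogens on N9: N9-H9 breaks and H9-N3 forms. C6-N9 rises to a double bond, and C4-N3 drops to a single bond. At the saddle point the six reacting atoms C4, N3, H9, N9, C6 and C8 form a ring. The products are methanimine `[CH2:6]=[NH:9]`, in which N9 bears one hydrogen and C6 bears two, and the secondary amine `C=[CH:8][CH:4](C)[NH:3]C`, whose C4 now bears the vinyl group, a methyl group, a hydrogen and N3, and whose N3 bears a methyl group and the former H9.

The two barriers told here count from the separated molecules; in this class two molecules meet at the saddle point; all at B3LYP-D3(BJ)/def2-SVP, geometries and harmonic frequencies too, as ideal gases at 298.15 K and 1 atm each. A Gibbs free energy of activation adds to the electronic barrier the changes in zero-point energy, thermal enthalpy and, times minus the temperature, entropy. The electronic barrier of this step, 56.0 kcal/mol, becomes 67.5 kcal/mol in free energy: the correction amounts to +11.5 kcal/mol. The entropy term alone comes to +13.9 kcal/mol: at the saddle point two molecules move as one unit, and free motion has turned into vibration. 91 steps counted for the class: a median correction of +10.5 kcal/mol, four in five between +8.4 kcal/mol and +11.7 kcal/mol; this step's correction lies inside that range. The rule to carry over: electronic barrier plus 10.5 kcal/mol gives the barrier in free energy, within 2.1 kcal/mol for at least four in five counted steps. Here: 56.0 kcal/mol plus 10.5 kcal/mol makes 66.5 kcal/mol, against 67.5 kcal/mol computed: 1.0 kcal/mol apart, inside the margin. On the same geometries the more reliable ωB97M-V/def2-TZVP gives this step an electronic barrier of 69.1 kcal/mol.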